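`C[Si:6](C)(C)[C:4](c1cccc(C#N)c1)=[O:2]`

Look at what sits around the reacting atoms, and start on the left. C4 is a carbonyl carbon: it holds O2 by a double bond, Si6 on one side and a benzene ring on the other. Si6 bears three methyl groups, so a trimethylsilyl group is bonded straight to the carbonyl carbon. What about the ring? It carries one cyano group, placed meta to the ring carbon bonded to C4. O2 has C4 as its one neighbour. Here is the step as drawn: `C[Si:6](C)(C)[C:4](c1cccc(C#N)c1)=[O:2]>>C[Si:6](C)(C)[O:2][C:4]c1cccc(C#N)c1`. The step drawn here, read from left to right, is a 1,2-shift of silicon from carbon to oxygen in an acylsilane.

Which bonds change? Read the labels across the arrow. Si6 starts on C4 and ends on O2, so Si6-C4 breaks and Si6-O2 forms. C4-O2 drops to a single bond. What does the silicon keep? Its three methyl groups stay on it on both sides of the arrow, and its fourth partner is the one thing that changes. And the ring? Its bond to C4 stands on both sides, and the cyano group stays as drawn, away from the three reacting atoms.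

What is new in the product? The silicon-oxygen bond is new. O2 now bears Si6 and C4, and C4 bears just O2 and the ring, which makes it a carbene carbon as drawn. One molecule goes in and one molecule comes out, with the same atoms on both sides, and both structures are drawn neutral.

Counted from the reactant at its lowest located minimum: electronic energies, gas phase, geometries from B3LYP-D3(BJ)/def2-SVP throughout. At B3LYP-D3(BJ)/def2-SVP this step's barrier is 36.2 kcal/mol, at ωB97M-V/def2-TZVP 29.5 kcal/mol: a move by -6.7 kcal/mol. Eight of ten of the 41 steps of its class computed alike show a move between -7.7 kcal/mol and -6.7 kcal/mol, with a median of -6.8 kcal/mol: this step lies at the upper edge of that span. Add the class's median to a barrier at B3LYP-D3(BJ)/def2-SVP: in eight of ten or more of these steps the sum lay within 0.9 kcal/mol of the barrier at ωB97M-V/def2-TZVP; on a next step of the class allow for as much. On this step itself 36.2 kcal/mol with the median added gives 29.4 kcal/mol, 0.1 kcal/mol from the 29.5 kcal/mol at ωB97M-V/def2-TZVP: within that allowance; without the median added the miss is 6.7 kcal/mol; this step is one of the 41 steps counted.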